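`COC(=O)[CH:7]=[C:2](C)C.FC(F)(F)[C:6](=[O:5])[O:4][OH:3]>>COC(=O)[C@H:7]1[C:2](C)(C)[O:3]1.FC(F)(F)[C:6]([OH:5])=[O:4]`

`COC(=O)[CH:7]=[C:2](C)C.C[C:6](=[O:5])[O:4][OH:3]>>COC(=O)[C@@H:7]1[C:2](C)(C)[O:3]1.C[C:6]([OH:5])=[O:4]`

Read from left to right, both reactions drawn here are of one class: each is an epoxidation of an alkene by a peracid (the Prilezhaev reaction).

The trifluoromethyl member and the methyl member differ at one position: the group on C6 of the peracid is a trifluoromethyl group in the former and a methyl group in the latter. Each peracid has C6 as its carbonyl carbon, double-bonded to O5 and single-bonded to O4; a peroxide link joins O4 to O3, and O3 carries H3. The trifluoromethyl member starts from trifluoroperacetic acid, `[O:5]=[C:6]([O:4][OH:3])C(F)(F)F`, and the methyl member from peracetic acid, `C[C:6](=[O:5])[O:4][OH:3]`. Both share the alkene `COC(=O)[CH:7]=[C:2](C)C`, an unsaturated methyl ester: C7 bears the ester group and one hydrogen, C2 bears two methyl groups, and C7-C2 is the double bond. In both reactions C7-O3 and C2-O3 form, O3-O4 and O3-H3 break, and H3-O5 forms. C7-C2 drops to a single bond, C6-O5 drops to a single bond, and O4-C6 rises to a double bond. The changed group sits on C6. No bond to C6 forms or breaks as drawn; C6 stands next to O4 and O5, each of them an atom of a bond that forms or breaks. The products of the trifluoromethyl member are the epoxide `COC(=O)[C@@H:7]1[O:3][C:2]1(C)C` and trifluoroacetic acid, `[O:4]=[C:6]([OH:5])C(F)(F)F`; those of the methyl member are the epoxide `COC(=O)[C@H:7]1[O:3][C:2]1(C)C` and acetic acid, `C[C:6](=[O:4])[OH:5]`. The epoxides are drawn as mirror images, but the hand is arbitrary: each reaction gives both enantiomers. Each epoxide has a three-membered ring of C7, C2 and O3, and each acid carries the former H3 on O5.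

A barrier means, for both members, the height above the separated molecules; the numbers compared are electronic energies at B3LYP-D3(BJ)/def2-SVP; the geometries come from the gas phase for both media; which barrier is the lower is said only for gaps over 1.0 kcal/mol.

In the gas phase one finds a barrier of 7.1 kcal/mol for the trifluoromethyl member and of 12.6 kcal/mol for the methyl member: the two lie 5.5 kcal/mol apart, and the trifluoromethyl member has the lower barrier.

The trifluoromethyl member comes to a barrier of 6.1 kcal/mol in a conductor-like polarizable continuum model of toluene, the methyl member to one of 12.2 kcal/mol, a gap of 6.1 kcal/mol with the trifluoromethyl member as the lower.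

The trifluoromethyl member's barrier moves by -1.0 kcal/mol from the gas phase to the conductor-like model of toluene, the methyl member's by -0.4 kcal/mol; the gap, the methyl member's barrier less the trifluoromethyl member's, goes from +5.5 kcal/mol to +6.1 kcal/mol: a move of 0.6 kcal/mol.

Across 549 counted pairs of 402 reactions in this class, the sizes of the moves have these medians: 0.8 kcal/mol for a barrier, 0.3 kcal/mol for a gap; for eight of ten gaps the move is 0.7 kcal/mol or less; 388 of the pairs have a gap that is called in the gas phase: in the conductor-like model of toluene the order is kept in 357 of these, turned round in none and too close to call in 31; this pair is one of those counted.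

With a further pair of the class in view, the estimate of the gap in the conductor-like model of toluene is the gap in the gas phase, to within 0.7 kcal/mol in eight cases of ten; against a gap's 0.3 kcal/mol, a barrier's own median move is 0.8 kcal/mol: twice as much or more; how true the continuum model is lies outside these numbers.

The gap of this pair moves by 0.6 kcal/mol, which lies within the 0.7 kcal/mol of eight in ten; the trifluoromethyl member has the lower barrier in the gas phase and in the conductor-like model of toluene alike: the order holds.

How often such an estimate holds was counted on some computed cases of the class; for further cases it may hold less often.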